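Two bonds have to break in `O=C1C[C@@]2(C[C@H:4]3[CH:2]=[CH:9][C@@H:1]2[C:8](=O)[O:7]3)C(=O)O1>>O=[C:8]=[O:7].O=C1C[C@@]2(C[CH:4]=[CH:2][CH:9]=[CH:1]2)C(=O)O1`: C1-C8 and C4-O7, and no bond forms between atoms that were apart. The reactant is one neutral molecule built on a six-membered carbon ring, which runs through C1, C9, C2, C4, a methylene carbon and a quaternary carbon. C2 and C9 are the ring's alkene carbons, each with one hydrogen. C1 and C4 stand opposite each other in this ring, and a two-atom lactone link joins them: C8, a carbonyl carbon, is bonded to C1, and O7 is bonded to C4 and C8. C1 bears one hydrogen and has the quaternary carbon as its neighbour; C4 bears one hydrogen and has the methylene carbon as its neighbour. The quaternary carbon belongs as well to a five-membered cyclic anhydride: it carries one of that ring's two carbonyl carbons directly and reaches the other through a methylene group. C8 and O7 leave with the carbonyl oxygen on C8 as carbon dioxide, where O7-C8 rises to a double bond. In the six-membered ring that remains, C1-C9 and C2-C4 each rise to a double bond and C9-C2 drops to a single bond, giving a diene in which C1 and C4 are now alkene carbons.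

As drawn, this reaction is a retro-Diels-Alder loss of carbon dioxide from the bicyclic adduct of a 2-pyrone and an alkene; a card (the numbers of one class's reactions, counted together) of that class is counted over 30 such reactions that we have computed ourselves; these reactions all start from the adduct of 2-pyrone, methyl 2-pyrone-3-carboxylate or methyl 2-pyrone-5-carboxylate, and an alkene that bears two or three groups on its double bond. All energies here are electronic, at ωB97M-V/def2-TZVP//B3LYP-D3(BJ)/def2-SVP in the gas phase, and a barrier is measured from the minimum at the reactant end of the path. On the card the middle eight tenths of the barriers run from 37.2 kcal/mol to 40.1 kcal/mol, around a median of 38.5 kcal/mol. How far the median of the others carries as an estimate, the members show: left out in turn and given it, they are missed by 1.2 kcal/mol on the mean; for 93% of them it lies within two kcal/mol. The other members' median gives this reaction 38.5 kcal/mol. Calculated, this reaction's barrier is 37.7 kcal/mol. Among the card's barriers this one lies inside the span that holds eight of ten. The estimate stands 0.8 kcal/mol too high, which is smaller than the 1.2 kcal/mol that the card errs by on the mean. At the saddle point, C1-C8 spans 1.77 Å to 1.85 Å over the card's middle eight tenths, is estimated at 1.81 Å and calculated at 1.79 Å; C4-O7 spans 2.11 Å to 2.23 Å over the card's middle eight tenths, is estimated at 2.17 Å and calculated at 2.21 Å.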